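A: How high is the barrier when these two molecules join into a ring, and how far does it differ from one surrounding to the next?

B: Take the drawing, `COC(=O)[N-:6][N+:5](C)=[CH2:4].C[Se][CH:3]=[CH2:7]>>COC(=O)[N:6]1[N:5](C)[CH2:4][C@@H:3]([Se]C)[CH2:7]1`, and look at what sits on each reacting atom. Begin with the partner that carries the formal charges, `COC(=O)[N-:6][N+:5](C)=[CH2:4]`. N6 bears the formal negative charge, and its other substituent is a methoxycarbonyl group, a carbonyl carbon with a methoxy group on it. N5 stands next to N6, bears the formal positive charge and carries a methyl group. C4 is a bare methylene end, joined to N5 by a double bond. So this partner presents three atoms in a row, N6, N5 and C4, and the two outer ones are the atoms that take up new bonds.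

Now the other partner, `C[Se][CH:3]=[CH2:7]`. Its double bond is C3-C7. C3 bears one hydrogen and a selenium atom, and that selenium carries a methyl group. C7 is also a bare methylene end, with two hydrogens on it.

Next, read the ends off the product, `COC(=O)[N:6]1[N:5](C)[CH2:4][C@@H:3]([Se]C)[CH2:7]1`. C4 is joined to C3, the carbon with the selenium group. N6, the nitrogen with the methoxycarbonyl group, is joined to C7. So C4-C3 forms and N6-C7 forms, two new bonds in this step. C4-N5 drops to a single bond, and C3-C7 drops to a single bond. The product as drawn has neither formal charge, and it holds a five-membered ring of two nitrogens and three carbons. Its carbon with the selenium group is a stereocentre. The transition state of this step has the exo shape.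

Energies are electronic, at B3LYP-D3(BJ)/def2-SVP; the barrier is counted from the complex of the two partners; each number in a solvent rests on single points at the gas-phase geometries and is set against the gas phase; 0.5 kcal/mol or less counts as about the same. This step comes out with a barrier of 13.6 kcal/mol in the gas phase. With the conductor-like model, acetonitrile raises the barrier by 1.2 kcal/mol; toluene raises it by 0.6 kcal/mol. With SMD, acetonitrile raises the barrier by 0.6 kcal/mol; toluene raises it by 0.1 kcal/mol: the second counts as about the same as in the gas phase. Between the conductor-like model and SMD the barrier differs most for acetonitrile: by 0.6 kcal/mol, SMD's being the lower. The charges are IAO charges. The labelled atoms as drawn are N6, N5, C4, C3 and C7: at them C4-C3 and N6-C7 form, while C4-N5 and C3-C7 each drop to a single bond. Signs aside, the labelled atoms bear 0.26 e less charge at the transition state than at the reactant end of the path. Take 100 steps computed alike whose labelled atoms bear over 0.10 e less charge, signs aside, at the transition state: acetonitrile in the conductor-like model lowers the barrier in 31 of them, leaves it about the same in 36 and raises it in 33; this step is among the 33 with the higher barrier; in SMD acetonitrile raises this step's barrier.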